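If the cyclopropyl group on the alkene is replaced by a 3-thienyl group, what happens to the barrier and to the transition state?

Let us begin with the drawing, before any energy. The cyclopropyl member is this reaction: `O=c1o[cH:7][cH:3][cH:4][cH:1]1.C1CC1[CH:8]=[CH2:2]>>O=C1O[C@@H:7]2[CH:3]=[CH:4][C@H:1]1[C@@H:8](C1CC1)[CH2:2]2`. The 3-thienyl member uses the same ring partner, `O=c1[cH:1][cH:4][cH:3][cH:7]o1`, and takes `[CH2:2]=[CH:8]c1ccsc1` as the alkene. Two bonds form, C1-C8 and C7-C2. The varied group sits on C8, directly on an atom that gains a bond. Its neighbour C2 is a methylene end and bears no group. On the ring side, C1 stands next to the carbonyl carbon and C7 next to the ring oxygen. Everything else in the two reactions is identical.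

Two things are open from here. How high is the barrier in each member? And what does each transition state look like at the bond that reaches the changed carbon, and at the other one?

We need a convention for the energies. The setting, unless another is named: electronic energy, ωB97M-V/def2-TZVP//B3LYP-D3(BJ)/def2-SVP, the gas phase, with a barrier measured from the separated molecules. In the calculation, from the cyclopropyl member to the 3-thienyl member the barrier in electronic energy above the separated molecules at ωB97M-V/def2-TZVP//B3LYP-D3(BJ)/def2-SVP in the gas phase goes down by 1.3 kcal/mol, from 20.4 kcal/mol to 19.1 kcal/mol. For comparison, the barrier in electronic energy above the separated molecules at B3LYP-D3(BJ)/def2-SVP in the gas phase for the 3-thienyl member, 14.7 kcal/mol, is lower than that for the cyclopropyl member, 16.4 kcal/mol.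

Now take each transition state, one bond at a time. The group stands on C8. The bond to ask about next is C1-C8, the one that reaches that carbon. How long is it in each member? C1-C8 at the transition state of the 3-thienyl member, 2.45 Å, is longer than that bond at the transition state of the cyclopropyl member, 2.36 Å. Then comes C7-C2, at the methylene end, with the same question: C7-C2 at the transition state of the 3-thienyl member, 2.00 Å, is shorter than that bond at the transition state of the cyclopropyl member, 2.08 Å.

Inside each member, how do the two distances stand against each other? C1-C8 at the transition state of the cyclopropyl member, 2.36 Å, is longer than C7-C2, 2.08 Å. Turning to the thiophene-bearing partner, C1-C8 at the transition state of the 3-thienyl member, 2.45 Å, is longer than C7-C2, 2.00 Å.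

Lengths are one measure of progress, bond orders are another, and here by bond order is meant the Wiberg bond order in the IAO basis, at B3LYP-D3(BJ)/def2-SVP. Measured that way, the two members are about the same in the share of its change in bond order that C1-C8 has made and the share of its change in bond order that C7-C2 has made, all at the transition state. Within the one member, C7-C2 is further along than C1-C8 at the transition state of the 3-thienyl member. As for the place of the saddle point on the path, the transition state is early in both members.

Where does the step end? The reaction energy in electronic energy between the separate, relaxed molecules of the two sides at ωB97M-V/def2-TZVP//B3LYP-D3(BJ)/def2-SVP in the gas phase for the 3-thienyl member, -28.7 kcal/mol, is higher than that for the cyclopropyl member, -30.7 kcal/mol.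

Does the barrier go with the C1-C8 distance at the transition state here?

In this pair the lower barrier in electronic energy above the separated molecules at ωB97M-V/def2-TZVP//B3LYP-D3(BJ)/def2-SVP in the gas phase goes with the longer C1-C8 distance at the transition state.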